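Let us start with what the drawing gives us. One partner is `C[C:5]#[N+:7][CH2-:9]`: a methylene end C9 with a formal negative charge, bonded to N7 with a formal positive charge, which is triply bonded to C5, and C5 carries a methyl group. The other partner is `CS[CH:3]=[CH2:4]`: a double bond between C3 and C4, where C3 bears the methylthio group and C4 is an unsubstituted methylene end.

Now we look at the product, `CS[C@@H:3]1[C:5](C)=[N:7][CH2:9][CH2:4]1`. C5 is joined to C3, and C9 is joined to C4, so a five-membered ring closes. The two bonds that form are C5-C3 and C9-C4. The bond C3-C4 drops to a single bond, and the triple bond C5-N7 drops to a double bond. The substituted ends meet each other here: the carbon with the methyl group bonds to the carbon with the sulfur substituent, and the two methylene ends pair up.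

What do we want to know? How high is the barrier for this ring closure, and how does that number depend on the level at which we evaluate it? The saddle point and the minima on both sides are optimised once, at B3LYP-D3(BJ)/def2-SVP, and every other level is a single point on those geometries.

Before any energy goes on the board we fix the convention: what follows is electronic energy at B3LYP-D3(BJ)/def2-SVP in the gas phase wherever nothing else is named, with each barrier counted from the separated molecules.

For the geometry's own level we write down a barrier of 4.5 kcal/mol in electronic energy above the separated molecules at B3LYP-D3(BJ)/def2-SVP in the gas phase. Now we go through the single points one by one. Here the calculation yields a barrier of 3.6 kcal/mol in electronic energy above the separated molecules at B3LYP-D3(BJ)/6-31G(d)//B3LYP-D3(BJ)/def2-SVP in the gas phase. Under it we write a barrier of 6.6 kcal/mol in electronic energy above the separated molecules at B3LYP-D3(BJ)/def2-TZVP//B3LYP-D3(BJ)/def2-SVP in the gas phase. Then we get a barrier of 11.2 kcal/mol in electronic energy above the separated molecules at B3LYP/6-31G(d)//B3LYP-D3(BJ)/def2-SVP in the gas phase. The remaining entry is a barrier of 6.3 kcal/mol in electronic energy above the separated molecules at M06-2X/6-311+G(d,p)//B3LYP-D3(BJ)/def2-SVP in the gas phase.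

The reaction energies deserve their own corner of the board. At the geometry's own level we find a reaction energy in electronic energy between the separate, relaxed molecules of the two sides at B3LYP-D3(BJ)/def2-SVP in the gas phase that comes to -71.7 kcal/mol. Alongside it we note a reaction energy in electronic energy between the separate, relaxed molecules of the two sides at B3LYP-D3(BJ)/6-31G(d)//B3LYP-D3(BJ)/def2-SVP in the gas phase that comes to -75.7 kcal/mol. Below that comes a reaction energy in electronic energy between the separate, relaxed molecules of the two sides at B3LYP-D3(BJ)/def2-TZVP//B3LYP-D3(BJ)/def2-SVP in the gas phase that comes to -66.3 kcal/mol. Then we have a reaction energy in electronic energy between the separate, relaxed molecules of the two sides at B3LYP/6-31G(d)//B3LYP-D3(BJ)/def2-SVP in the gas phase that comes to -67.6 kcal/mol. The list closes with a reaction energy in electronic energy between the separate, relaxed molecules of the two sides at M06-2X/6-311+G(d,p)//B3LYP-D3(BJ)/def2-SVP in the gas phase that comes to -76.8 kcal/mol.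

Now the shifts in the barrier, in the same order of levels. Set against B3LYP-D3(BJ)/def2-SVP, B3LYP-D3(BJ)/6-31G(d)//B3LYP-D3(BJ)/def2-SVP moves the barrier, counted from the separated molecules, by 0.9 kcal/mol, which counts as about the same, both in electronic energy in the gas phase. Set against B3LYP-D3(BJ)/def2-SVP, B3LYP-D3(BJ)/def2-TZVP//B3LYP-D3(BJ)/def2-SVP raises the barrier, counted from the separated molecules, by 2.2 kcal/mol, both in electronic energy in the gas phase. Set against B3LYP-D3(BJ)/def2-SVP, B3LYP/6-31G(d)//B3LYP-D3(BJ)/def2-SVP raises the barrier, counted from the separated molecules, by 6.7 kcal/mol, both in electronic energy in the gas phase. Set against B3LYP-D3(BJ)/def2-SVP, M06-2X/6-311+G(d,p)//B3LYP-D3(BJ)/def2-SVP raises the barrier, counted from the separated molecules, by 1.9 kcal/mol, both in electronic energy in the gas phase.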